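Notes to self on this step: `C1CC1[N+:3](=[CH2:8])[O-:1].O=[N+]([O-])/[CH:5]=[CH:9]/C(F)(F)F>>O=[N+]([O-])[C@@H:5]1[CH2:8][N:3](C2CC2)[O:1][C@H:9]1C(F)(F)F`.

The forecaster thought that the nitro group and the trifluoromethyl group would both pull electron density strongly out of the alkene. The step drawn here, read from left to right, is a 1,3-dipolar cycloaddition of a nitrone to an alkene. Partner A is `[CH2:8]=[N+:3]([O-:1])C1CC1`, which bears O1, N3 and C8, and partner B is `O=[N+]([O-])/[CH:5]=[CH:9]/C(F)(F)F`, which bears C5 and C9.

First, what the drawing gives. C8 is the methylene end of partner A, N3 carries the cyclopropyl group, and O1 is attached to N3. C5 bears the nitro group and C9 bears the trifluoromethyl group. Two bonds form, C8-C5 and O1-C9. C5-C9 drops to a single bond. C8-N3 drops to a single bond. The five-membered ring of the product runs C5, C8, N3, O1, C9 and back to C5.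

Back to the forecast. The forecaster mistakenly reasoned that the nitro group would make C5 the most electrophilic carbon (that group in fact makes the far carbon, C9, the electrophilic one) and, on that premise, that C8 would attack C5 as the nucleophile. O1 would then close onto C9. On that view, the unsymmetrical electronics should make the two forming bonds unequal at the saddle point, with C8-C5 the shorter and O1-C9 still long. Strong activation by the nitro group should lower the electronic barrier. The forecaster argued that bringing two molecules together into a rigid cyclic transition state would add a free-energy cost. The forecaster assumed that the complex of the two partners would be weakly bound, and it judged that these two effects would fix the barrier. The forecaster pictured the forming bonds still beyond their final lengths and the alkene only partly pyramidalised, and it concluded that the transition state would be early.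

Now the calculation. A convention to keep in mind for the energies: unless something else is named, an energy here is a free energy (low modes after Grimme, 1 atm) at ωB97M-V/def2-TZVP on geometries from B3LYP-D3(BJ)/def2-SVP in the gas phase and a barrier is counted from the complex of the two partners. This step's numbers are for its exo transition state. How high is the climb? The saddle point stands at a barrier of 10.3 kcal/mol above the complex of the two partners, in free energy (low modes after Grimme, 1 atm) at ωB97M-V/def2-TZVP//B3LYP-D3(BJ)/def2-SVP in the gas phase. The blind forecast of 18.0 kcal/mol for the barrier in free energy (low modes after Grimme, 1 atm) above the complex of the two partners at ωB97M-V/def2-TZVP//B3LYP-D3(BJ)/def2-SVP in the gas phase proved 7.7 kcal/mol too high.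

And the far side of the saddle point? The calculation gives a reaction energy that comes to -25.8 kcal/mol between the minima at the two ends of the path, in free energy (low modes after Grimme, 1 atm) at ωB97M-V/def2-TZVP//B3LYP-D3(BJ)/def2-SVP in the gas phase. As for the route, the path runs in one stage.

What does it cost to bend each partner into its saddle-point shape? The electronic distortion energy of partner B at B3LYP-D3(BJ)/def2-SVP in the gas phase, 13.7 kcal/mol, is smaller than that of partner A, 16.5 kcal/mol. The other side of the ledger is an electronic interaction energy of -30.5 kcal/mol between the two distorted partners at the transition state at B3LYP-D3(BJ)/def2-SVP in the gas phase.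

Which pair of frontier orbitals lies closer? The gap from the HOMO of partner A to the LUMO of partner B at B3LYP-D3(BJ)/def2-SVP, 2.7 eV, is smaller than the gap from the HOMO of partner B to the LUMO of partner A at B3LYP-D3(BJ)/def2-SVP, 7.9 eV.

On to the geometry, one forming bond at a time. The carbon end of the dipole comes first, and the optimised structure has C8-C5 at 2.24 Å at the transition state. The forecast of 2.15 Å for C8-C5 proved 0.09 Å too short, which counts as a hit. Turning to the oxygen end, the saddle point holds O1-C9 at 1.92 Å; the forecast of 2.45 Å for O1-C9 proved 0.53 Å too long. For scale, the new ring has C8-C5 at 1.55 Å at the product end of the path and O1-C9 at 1.43 Å.

Bond orders are Wiberg bond orders in the IAO basis and charges are IAO charges, at B3LYP-D3(BJ)/def2-SVP. How much charge crosses between the partners at the saddle point? Partner A has given up 0.17 e of charge at the transition state, and partner B has taken up 0.17 e of charge at the transition state.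

Last question: how far have the bonds come? For the new bonds, the computed structure has C8-C5 with a bond order of 0.34 at the transition state and O1-C9 with a bond order of 0.45. Alongside them it has C8-N3 with a bond order of 1.43, C5-C9 with a bond order of 1.38 and N3-O1 with a bond order of 1.18. In terms of progress, C8-C5 has made 33% of its change in bond order, and O1-C9 has made 43% of its change in bond order. The two forming bonds have made 38% of their change in bond order on average. The blind forecast that the transition state would be early holds: the saddle point is early.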